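The forecaster could see the structures of this step and the bonds that change, and it could see no computed number. You start from the same place: `[CH:7](=[C:5](\[O:2][CH2:3][CH:9]=[CH2:6])c1ccc(cc1)OC(C)C)/C(=O)Nc1ccc(cc1)S(=O)(=O)F>>[O:2]=[C:5]([C@@H:7]([CH2:6][CH:9]=[CH2:3])C(=O)Nc1ccc(S(=O)(=O)F)cc1)c1ccc(OC(C)C)cc1`. The reaction is the Claisen rearrangement of an allyl enol ether.

Read the drawing with me. In the reactant, O2 links C3 of the allyl group to C5, and C5 carries the aryl ring and a double bond to C7, which bears the amide group. In the product, C6 is bonded to C7 and O2 sits on C5 as a ketone oxygen. So C6-C7 forms and C3-O2 breaks. O2-C5 turns into a double bond, C5-C7 turns into a single bond, C9-C3 becomes a double bond and C6-C9 turns into a single bond.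

What should you put down for the barrier? The forecaster reasoned from a parent system lacking these substituents. It expected the para alkoxy group on the aryl ring to stabilise positive, carbonyl-like character at C5 and O2. That should favour cleavage of C3-O2 and lower the barrier somewhat. The amide group on C7 should give a small further reduction or have little net effect. Twisting of the aryl ring might offset part of this gain, and the sulfonyl fluoride group should matter little. The forecaster concluded that the barrier would sit somewhat under the parent's value.

And the lengths? The forecaster pictured a transition state with bond breaking ahead of bond formation. The groups at C5 and C7 should add slightly to this dissociative character. So C3-O2 should be clearly stretched, and C6-C7 should be long.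

Now to the calculation: barriers count from the reactant-side minimum, as gas-phase electronic energy. The neural network potential OrbMol v2 produced both energies and geometries.

How high is the climb? The step comes with a 29.8 kcal/mol barrier. The blind forecast of 27.0 kcal/mol for the barrier lies 2.8 kcal/mol under the calculated value. And the energy balance? Here you have a reaction energy of -22.8 kcal/mol from start to end of the path. The path was traced from one starting conformer.

Turn to the geometry. The Wiberg bond orders were computed with GFN2-xTB. With that in hand, how do the drawn bonds look at the saddle point? Around C5 you see an O2-C5 bond order of 1.37 at the transition state and a C5-C7 bond order of 1.36. In the allyl group you read a C9-C3 bond order of 1.37 and a C6-C9 bond order of 1.54. The two bonds that form and break carry a C6-C7 bond order of 0.33 and a C3-O2 bond order of 0.45.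

What about their lengths? For the forming bond, the calculation returns a C6-C7 length of 1.53 Å at the product end of the path and C6-C7 at 2.22 Å at the transition state. The guess of 2.30 Å for C6-C7 is 0.08 Å longer than the calculated value. The breaking bond shows C3-O2 of length 1.43 Å at the reactant end of the path and C3-O2 at 1.90 Å at the saddle. The guess of 2.05 Å for C3-O2 is 0.15 Å longer than the calculated value. The potential approximates ωB97M-V in def2-TZVPD. The energy of the saddle point was lowered by three tenths of a kcal/mol, a shift fitted to DFT on steps of this kind.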